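`CN(C)C(=O)c1ccc(-[c:7]2[n:1][s:6][c:3](=O)[o:8]2)cc1`

Two bonds have to be broken, C7-O8 and S6-C3, and no bond has to be made between atoms that start apart, in the reaction `CN(C)C(=O)c1ccc(-[c:7]2[n:1][s:6][c:3](=O)[o:8]2)cc1>>CN(C)C(=O)c1ccc([C:7]#[N+:1][S-:6])cc1.O=[C:3]=[O:8]`. As drawn, from left to right, this step is a loss of carbon dioxide from a 1,3,4-oxathiazol-2-one to a nitrile sulfide. The reactant is a benzene ring with two substituents in para positions and no formal charges. One substituent is the dimethylamide group, whose carbonyl carbon is attached directly to the benzene ring and whose nitrogen carries two methyl groups. The other is a five-membered heterocycle, joined to the benzene ring through C7. Going round this ring from C7, the atoms are N1, S6, C3 and O8, and O8 is bonded back to C7. C7 stands between N1 and O8 and bears the aryl substituent. C3 stands between S6 and O8 and bears an exocyclic carbonyl oxygen, which has no label. None of the five ring atoms bears a hydrogen. The dimethylamide group stands para to C7 on the benzene ring, and its bonds stay as drawn in this step. Breaking C7-O8 and S6-C3 cuts the heterocycle into two fragments. The fragment of C3 and O8 takes the exocyclic oxygen with it and is carbon dioxide: C3 now bears two double-bonded oxygens. The other fragment stays on the benzene ring as a chain of C7, N1 and S6. C7-N1 is drawn there as a triple bond, N1 bears a formal positive charge, and S6, at the end of the chain, bears a formal negative charge. Barriers from the reactant at its lowest located minimum, in electronic energy, in the gas phase, on geometries optimised at B3LYP-D3(BJ)/def2-SVP. -0.5 kcal/mol: by so much this step's barrier moves from B3LYP-D3(BJ)/def2-SVP, 34.1 kcal/mol, to B3LYP-D3(BJ)/def2-TZVP, 33.6 kcal/mol. Its class, 97 steps computed alike, has a median of -0.6 kcal/mol for that change, with eight of ten from -0.8 kcal/mol to -0.3 kcal/mol: this step lies inside that span. In eight of ten or more of these steps the class's median, added to the barrier at B3LYP-D3(BJ)/def2-SVP, gave the barrier at B3LYP-D3(BJ)/def2-TZVP to within 0.3 kcal/mol: on a next step of the class computed alike allow for that much. For this step too the sum came within the allowance: 33.5 kcal/mol, 0.1 kcal/mol from its barrier at B3LYP-D3(BJ)/def2-TZVP. This step's barrier is better taken from ωB97M-V/def2-TZVP, which on the same geometries gives 42.0 kcal/mol.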